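`[H]/[N:5]=[C:2](\N)[N:7]1O[CH2:6]1`

Take the ring of four atoms in which the bonds change at the saddle point: C2, N5, C6 and N7. You meet those atoms in this reaction: `[H]/[N:5]=[C:2](\N)[N:7]1O[CH2:6]1>>N[C:2]1=[N:7]O[CH2:6][NH:5]1`. The bonds that change in this step: a carbon-nitrogen bond forms, a carbon-nitrogen bond breaks, a carbon-nitrogen single bond becomes a double bond and a carbon-nitrogen double bond becomes a single bond; the members of its class, steps that start from one molecule, drawn from a public data set and recomputed here, share this pattern. The sorting looks at the changing bonds and at which of them share an atom, at nothing beyond in the molecule; the members hold up to 9 non-hydrogen atoms. What do you have on the left? One neutral molecule with a three-membered ring made of N7, an oxygen and C6, a methylene carbon with two hydrogens. Outside that ring, N7 carries C2. C2 bears two further nitrogens: an amino group, and N5, which is double-bonded to C2 and carries one hydrogen. How far apart are the atoms that must meet? Follow the chain from N5 through C2 and N7 to C6, and you count three bonds. Which bonds change? C6-N5 forms and C6-N7 breaks. N7-C2 rises to a double bond, and C2-N5 drops to a single bond. What is new on the right? A five-membered ring, with the oxygen in it joined to N7 and C6. C6 now bears N5, the oxygen and its two hydrogens. N7 bears the oxygen and C2, and N5 bears C2, C6 and its hydrogen. Both barriers count from the minimum at the reactant end of the path, at B3LYP-D3(BJ)/def2-SVP, with geometries and harmonic frequencies of that level, as an ideal gas at 298.15 K and 1 atm; in this class one molecule passes through the saddle point. A Gibbs free energy of activation adds to the electronic barrier the changes in zero-point energy, thermal enthalpy and, times minus the temperature, entropy. This step's barrier: 42.6 kcal/mol in electronic energy, 41.3 kcal/mol in free energy; the correction is -1.3 kcal/mol. The class is counted over 76 steps: their median correction is -1.8 kcal/mol, and four in five of them fall between -3.2 kcal/mol and -0.7 kcal/mol; the step told here lies inside that range. An estimate for a further step of the class: its electronic barrier with 1.8 kcal/mol taken off, give or take 1.4 kcal/mol; at least four counted steps in five bear that out. Tried on this step: 42.6 kcal/mol with 1.8 kcal/mol taken off comes to 40.8 kcal/mol; the calculation gives 41.3 kcal/mol: 0.5 kcal/mol off, inside the margin.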